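`C[C:8](=O)[NH:1]/[CH:7]=[N:3]\O`

Reading the groups off the drawing: C8 is the carbonyl carbon of an acetyl group and sits on N1, in `C[C:8](=O)[NH:1]/[CH:7]=[N:3]\O>>[H]/[N:1]=[CH:7]/[N:3](O)[C:8](C)=O`. A class here gathers steps in which the same bonds change; in this step a carbon-nitrogen bond forms, a carbon-nitrogen bond breaks, a carbon-nitrogen single bond becomes a double bond and a carbon-nitrogen double bond becomes a single bond; its fellow members are steps that start from one molecule, from two public data sets, recomputed here. The class takes in which changing bonds share an atom and leaves out all else in a structure; in size the members go up to 9 non-hydrogen atoms. N1 carries one hydrogen besides the acetyl group, so it is an amide nitrogen. C7 carries one hydrogen and stands between the two nitrogens, with a single bond to N1 and a double bond to N3. N3 carries a hydroxyl group, so the C7-N3 end of the chain is an oxime. The step carries the acetyl group from N1 over to N3: C8-N3 forms and N1-C8 breaks. N1-C7 rises to a double bond and C7-N3 drops to a single bond. At the saddle point the reacting atoms N1, C7, N3 and C8 form a ring of four atoms. The product is an imine at N1-C7, with N1 left bearing its hydrogen, while N3 now bears the acetyl group, the hydroxyl group and C7 on three single bonds. On geometries from B3LYP-D3(BJ)/def2-SVP throughout: electronic energies in the gas phase, with barriers from the minimum at the reactant end of the path. Between B3LYP/def2-SVP and B3LYP-D3(BJ)/def2-SVP this step's barrier moves by -0.5 kcal/mol: from 65.1 kcal/mol to 64.6 kcal/mol. Of its class 83 steps are computed alike: for them that move has a median of 0.0 kcal/mol, and eight of ten lie between -0.8 kcal/mol and +0.7 kcal/mol: this step lies inside that span. The class's median move is small, 0.0 kcal/mol, so it is the allowance that counts; for a next step of this class computed alike, add the class's median to its barrier at B3LYP/def2-SVP and allow 0.8 kcal/mol either way for the barrier at B3LYP-D3(BJ)/def2-SVP: in the class itself that held for eight of ten or more of the steps. With nothing added this step's barrier at B3LYP/def2-SVP lies 0.5 kcal/mol from the one at B3LYP-D3(BJ)/def2-SVP; the class's median brings it to 65.1 kcal/mol, which is 0.5 kcal/mol off: within the allowance. This step is itself among the 83 steps counted.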